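How far along its path does the saddle point lie in `C[n:3]1[n:2][n:1][c:5](-c2ccc(-c3ncco3)cc2)[n:4]1>>C[N-:3][N+:4]#[C:5]c1ccc(-c2ncco2)cc1.[N:2]#[N:1]`, and does this step go with others of its kind?

Two bonds have to be broken, C5-N1 and N3-N2, and two others change their order on the way, C5-N4 and N2-N1. The step drawn here, read from left to right, is a loss of dinitrogen from a 2,5-disubstituted tetrazole to a nitrile imine.

Let us go through the reactant atom by atom. `C[n:3]1[n:2][n:1][c:5](-c2ccc(-c3ncco3)cc2)[n:4]1` holds a five-membered ring of four nitrogens and one carbon. Walk round it and you meet N3, N2, N1, C5 and N4, and then you are back at N3. The carbon C5 has N1 and N4 as its ring neighbours, while N3 has N2 and N4. N4 therefore stands between the two ring atoms that carry groups. N3 carries a methyl group. C5 carries a benzene ring, and that benzene ring carries, at its para position, an oxazole ring, attached through the carbon that stands between the oxygen and the nitrogen of the oxazole. N1, N2 and N4 carry no group at all.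

Now cut the ring along the two bonds named at the start. C5-N1 breaks, and N3-N2 breaks. The ring opens in two places, and its five atoms go to two molecules. N1 and N2 are neighbours in the ring, and they leave as `[N:2]#[N:1]`, where N2-N1 rises to a triple bond. N3, N4 and C5 remain joined as a chain of three atoms in `C[N-:3][N+:4]#[C:5]c1ccc(-c2ncco2)cc1`, where C5-N4 rises to a triple bond as drawn. The formal charges appear in that product: N3 bears the negative charge and N4 the positive one. The methyl group stays on N3 at one end of the chain, and the benzene ring stays on C5 at the other end. The benzene and oxazole rings are drawn alike on both sides of the arrow. Every bond that changes joins two atoms that are already neighbours in the reactant ring. Each of the two breaking bonds has one end on the departing pair of nitrogens, N1 and N2.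

Energies are electronic, at B3LYP-D3(BJ)/def2-SVP in the gas phase, counted from the minimum at the reactant end of the path; how far a bond has come means the share made of its change in Wiberg bond order between the path's two ends. 43.9 kcal/mol up to the saddle point, +25.2 kcal/mol from end to end of the path. The saddle point has C5-N1 at 1.83 Å (bond order 0.50) and N3-N2 at 2.17 Å (bond order 0.32). 69%: so far, on the mean, the two breaking bonds have come at the saddle point; over 215 steps of the class, computed alike, the median is 68%, and the middle eight tenths run from 67% to 70%: this step lies at the upper edge of that span, within a point of its end. Of these steps the half with a reaction energy of +18.9 kcal/mol or under has its saddle points at a median of 68%, the other half at 68%: within a point of each other: in this class the two halves do not part; this step is of the more uphill half. Beside two other classes computed alike, from the most downhill on, each with its median reaction energy and the median of how far the bonds have come at its saddle points: a gas-phase insertion of a singlet carbene into the O-H bond of a single alcohol molecule, 31 steps: -60.7 kcal/mol, 59%; a 1,3-shift of a silyl group from carbon to oxygen, 56 steps: -7.7 kcal/mol, 54%; this step's class, 215 steps: +18.9 kcal/mol, 68%. A next step of this step's class has 2 points to allow for around the class's median: eight of ten or more of its steps keep within that.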